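`[CH:1]#[CH:9].c1cc(O[BH:2]Oc2ccoc2)co1`

Two bonds have to be made, C1-B2 and C9-H2, and one has to be broken, B2-H2, in the reaction `[CH:1]#[CH:9].c1cc(O[BH:2]Oc2ccoc2)co1>>c1cc(O[B:2](Oc2ccoc2)[CH:1]=[CH2:9])co1`. The step drawn here, read from left to right, is a hydroboration of an alkyne by a free monomeric borane, boron and hydrogen adding to one side over four centres. The alkyne is ethyne, `[CH:1]#[CH:9]`: C1 and C9 are joined by a triple bond, and each carbon carries one hydrogen atom beyond that bond. As drawn, the two carbons are alike, so the labels alone tell which of them takes boron and which takes hydrogen. The borane is `[BH:2](Oc1ccoc1)Oc1ccoc1`, in which B2 has three neighbours: H2 and two oxygen atoms. H2 is the one hydrogen on boron, so the molecule has a single B2-H2 bond to give up. Each oxygen links B2 to a furan ring, a five-membered ring of four carbons and one oxygen. The link is made at a ring carbon that has no bond to the ring oxygen, and the two groups on boron are alike as drawn. No atom in either reactant carries a formal charge. What is new in the product, `[CH2:9]=[CH:1][B:2](Oc1ccoc1)Oc1ccoc1`, is a vinyl group on boron: B2 has carbon where it had hydrogen, C1 bears boron and its own hydrogen, C9 bears two hydrogens, one of them the former H2, and C1-C9 is drawn as a double bond. Barriers from the separated molecules, in electronic energy, in the gas phase, on geometries optimised at B3LYP-D3(BJ)/def2-SVP. -0.7 kcal/mol: by so much this step's barrier moves from M06-2X/def2-TZVP, 26.1 kcal/mol, to ωB97M-V/def2-TZVP, 25.4 kcal/mol. In its class, 67 steps computed alike, the same change comes to -0.5 kcal/mol in the median and to between -1.3 kcal/mol and -0.2 kcal/mol in eight of ten: this step lies inside that span. In the median the class hardly moves, by -0.5 kcal/mol: what matters is the allowance; for a next step of this class computed alike, add the class's median to its barrier at M06-2X/def2-TZVP and allow 0.8 kcal/mol either way for the barrier at ωB97M-V/def2-TZVP: of the steps counted, eight of ten or more bear that out. With nothing added this step's barriers at M06-2X/def2-TZVP and at ωB97M-V/def2-TZVP lie 0.7 kcal/mol apart; the class's median added gives a sum of 25.6 kcal/mol, 0.2 kcal/mol away: within the allowance. This step is itself among the 67 steps counted.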